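Start with what hangs on the reacting atoms in `C[c:3]1[n:7][n:8][n:2](-c2ccc(C(F)F)cc2)[n:1]1>>C[C:3]#[N+:1][N-:2]c1ccc(C(F)F)cc1.[N:7]#[N:8]`. C3 carries a methyl group. N2 carries a phenyl ring, and that ring has a difluoromethyl group at the position opposite N2. As drawn, from left to right, this step is a loss of dinitrogen from a 2,5-disubstituted tetrazole to a nitrile imine.

Now the reactant on its own, `C[c:3]1[n:7][n:8][n:2](-c2ccc(C(F)F)cc2)[n:1]1`. It is drawn with one five-membered ring of four nitrogens and one carbon, joined to a six-membered carbon ring by a single bond, and it has no formal charges. Going round the labelled ring: C3, N7, N8, N2, N1, and back to C3. C3 is therefore bonded to N7 and N1, and N2 is bonded to N8 and N1. N1, N7 and N8 carry no substituent. The methyl group and the aryl group stand on the two ring atoms that flank N1, which means N1 lies between both substituted positions.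

Two ring bonds break: C3-N7 and N2-N8. Those two breaks take the adjacent pair N7 and N8 out of the ring as one molecule, `[N:7]#[N:8]`, in which N8-N7 is a triple bond. The fluorines and the carbons of the aryl ring stay outside the list of bonds that change. The other product is the open chain `C[C:3]#[N+:1][N-:2]c1ccc(C(F)F)cc1`, which runs from the methyl carbon through C3, N1 and N2 to the aryl ring. In it, C3-N1 is a triple bond, N1 bears a formal positive charge, and N2 bears a formal negative charge beside its aryl group.

Both barriers are electronic energies in the gas phase, counted from the minimum at the reactant end of the path, on geometries from B3LYP-D3(BJ)/def2-SVP. From B3LYP-D3(BJ)/def2-SVP to ωB97M-V/def2-TZVP this step's barrier goes from 38.1 kcal/mol to 45.8 kcal/mol: by +7.7 kcal/mol. The class's own record, 40 steps computed alike: a median move of +7.5 kcal/mol, eight of ten from +7.2 kcal/mol to +7.8 kcal/mol: this step lies inside that span. For a next step of this class computed alike: add the class's median to the barrier at B3LYP-D3(BJ)/def2-SVP and allow for 0.3 kcal/mol: so near the sum came to the barrier at ωB97M-V/def2-TZVP in eight of ten or more of these steps. Held against this step: the sum, 45.6 kcal/mol, lies 0.2 kcal/mol from the barrier at ωB97M-V/def2-TZVP, 45.8 kcal/mol: inside the allowance.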